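We begin with the ring of atoms in which the bonds change, and to see it we write the step out on the board: `C/[CH:5]=[N+:2](/C)[O-:6].O=C(C(F)(F)F)[C:9]1=[CH:8]CCC1>>C[C@@H:5]1[N:2](C)[O:6][C@H:8]2CCC[C@@:9]12C(=O)C(F)(F)F`. As drawn, from left to right, this step is a 1,3-dipolar cycloaddition of a nitrone to an alkene. The ring that holds the reacting double bond sits under the dipole's middle atom, and the group on that ring's reacting carbon points away from that atom.

At the saddle point the reacting atoms form a ring of five atoms: C5, N2, O6, C8 and C9. Let us walk round it on the drawn reactants. On the left, C5 carries a methyl group and one hydrogen and stands double-bonded to N2. N2 carries a second methyl group and the positive formal charge, and O6 carries the negative one. On the right, C9 and C8 share the double bond of a five-membered carbon ring. C8 carries one hydrogen, and C9 carries a carbonyl group whose carbon bears the trifluoromethyl group. Two bonds form, C5-C9 and O6-C8. C5-N2 drops to a single bond, and C9-C8 drops to a single bond. The saddle point is s-cis: the oxygen of that non-reacting carbonyl group stands on the same side of its bond to C9 as the double bond C9-C8.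

The saddle point and the minima on both sides are optimised at B3LYP-D3(BJ)/def2-SVP, and every other level here is a single point on those geometries. How high does the saddle point stand above the two separated molecules? How far does that number differ from level to level? And how far does the reaction energy differ?

Unless something else is named, barriers are counted from the separated molecules and given in electronic energy, in the gas phase, at B3LYP-D3(BJ)/def2-SVP.

We take the shifts one level at a time, beginning with the two levels whose names open like that of the geometry's own level. From B3LYP-D3(BJ)/def2-SVP to B3LYP/6-31G(d)//B3LYP-D3(BJ)/def2-SVP the barrier, counted from the separated molecules, rises by 11.9 kcal/mol; both barriers are in electronic energy in the gas phase. For the second of these two, from B3LYP-D3(BJ)/def2-SVP to B3LYP-D3(BJ)/def2-TZVP//B3LYP-D3(BJ)/def2-SVP the barrier, counted from the separated molecules, rises by 7.6 kcal/mol; both barriers are in electronic energy in the gas phase. Three levels with other names in front remain, and we go through them in turn. Taking the first of them, from B3LYP-D3(BJ)/def2-SVP to M06-2X/6-311+G(d,p)//B3LYP-D3(BJ)/def2-SVP the barrier, counted from the separated molecules, rises by 3.7 kcal/mol; both barriers are in electronic energy in the gas phase. Next in the row, from B3LYP-D3(BJ)/def2-SVP to PBE0-D3(BJ)/def2-TZVP//B3LYP-D3(BJ)/def2-SVP the barrier, counted from the separated molecules, rises by 5.4 kcal/mol; both barriers are in electronic energy in the gas phase. And for the remaining level, from B3LYP-D3(BJ)/def2-SVP to ωB97X-D/6-311+G(d,p)//B3LYP-D3(BJ)/def2-SVP the barrier, counted from the separated molecules, rises by 5.8 kcal/mol; both barriers are in electronic energy in the gas phase.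

We now turn to the barriers themselves, in the same order of levels, and the barrier in electronic energy above the separated molecules in the gas phase, always with the saddle point and the minima on both sides as optimised at B3LYP-D3(BJ)/def2-SVP, comes to 6.6 kcal/mol at B3LYP-D3(BJ)/def2-SVP, 18.5 kcal/mol at B3LYP/6-31G(d), 14.2 kcal/mol at B3LYP-D3(BJ)/def2-TZVP, 10.3 kcal/mol at M06-2X/6-311+G(d,p), 12.0 kcal/mol at PBE0-D3(BJ)/def2-TZVP and 12.4 kcal/mol at ωB97X-D/6-311+G(d,p).

Now the product side of the step, with the geometry's own level at the head of the row. For the two reactants and the product, the calculation has a -25.2 kcal/mol reaction energy at B3LYP-D3(BJ)/def2-SVP in the gas phase, in electronic energy, between the separate, relaxed molecules of the two sides. Next comes a -14.5 kcal/mol reaction energy at B3LYP/6-31G(d)//B3LYP-D3(BJ)/def2-SVP in the gas phase, in electronic energy, between the separate, relaxed molecules of the two sides. The row goes on with a -14.9 kcal/mol reaction energy at B3LYP-D3(BJ)/def2-TZVP//B3LYP-D3(BJ)/def2-SVP in the gas phase, in electronic energy, between the separate, relaxed molecules of the two sides. After that we write a -29.2 kcal/mol reaction energy at M06-2X/6-311+G(d,p)//B3LYP-D3(BJ)/def2-SVP in the gas phase, in electronic energy, between the separate, relaxed molecules of the two sides. Beneath it stands a -23.5 kcal/mol reaction energy at PBE0-D3(BJ)/def2-TZVP//B3LYP-D3(BJ)/def2-SVP in the gas phase, in electronic energy, between the separate, relaxed molecules of the two sides. The row closes with a -25.8 kcal/mol reaction energy at ωB97X-D/6-311+G(d,p)//B3LYP-D3(BJ)/def2-SVP in the gas phase, in electronic energy, between the separate, relaxed molecules of the two sides.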